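`CC[C:2](=[O:5])/[C:6](COC)=[C:3](/C)[O:8][SiH3:1]>>CC/[C:2]([O:5][SiH3:1])=[C:6](\COC)[C:3](C)=[O:8]`

`CC[C:2](=[O:5])/[C:6](c1cccnc1)=[C:3](/C)[O:8][SiH3:1]>>CC/[C:2]([O:5][SiH3:1])=[C:6](\c1cccnc1)[C:3](C)=[O:8]`

Each of the two reactions drawn here, read from left to right, is a 1,5-shift of a silyl group between the two oxygens of a silyl enol ether of a 1,3-dicarbonyl compound.

Single change between the two: the group on C6. In the methoxymethyl member C6 carries a methoxymethyl group, joined through its methylene carbon; in the 3-pyridyl member C6 carries a 3-pyridyl group, joined through a ring carbon. That ring has six atoms, one of them nitrogen, and one ring carbon stands between the point of attachment and the nitrogen. The rest of the drawing is common to both members. Each reactant's backbone is an open chain. C2 is a ketone carbon, double-bonded to O5 and bearing an ethyl group. C6-C3 is the double bond of the enol ether, C3 bears a methyl group and O8, and O8 holds the silyl group through Si1. In both reactions O5-Si1 forms and O8-Si1 breaks. Along the chain, C2-C6 rises to a double bond, C6-C3 drops to a single bond, C3-O8 rises to a double bond and O5-C2 drops to a single bond. The varied group sits on neither oxygen and not on silicon. Its atom, C6, keeps the same neighbours, and it stands next to C2 and C3, the carbons that bear O5 and O8. Each product has its ketone at C3, beside the methyl group, and its silyl enol ether at C2, beside the ethyl group, with the varied group still on C6.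

Gaps of 1.0 kcal/mol or less are left uncalled; the energies at both levels rest on the geometries optimised at B3LYP-D3(BJ)/def2-SVP; the kind of energy and the medium stay the same throughout: electronic energy, in the gas phase; the zero of both barriers is the reactant at its lowest located minimum.

At B3LYP/def2-SVP one finds a barrier of 3.6 kcal/mol for the methoxymethyl member and of 5.3 kcal/mol for the 3-pyridyl member: the two lie 1.7 kcal/mol apart, and the methoxymethyl member has the lower barrier.

At B3LYP-D3(BJ)/def2-SVP the barrier is 3.2 kcal/mol for the methoxymethyl member and 4.8 kcal/mol for the 3-pyridyl member; the methoxymethyl member's is the lower by 1.6 kcal/mol.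

The barriers move by -0.4 kcal/mol for the methoxymethyl member and by -0.5 kcal/mol for the 3-pyridyl member between B3LYP/def2-SVP and B3LYP-D3(BJ)/def2-SVP: the gap (the 3-pyridyl member's barrier less the methoxymethyl member's) goes from +1.7 kcal/mol to +1.6 kcal/mol and so moves by 0.1 kcal/mol.

With 42 pairs of 51 reactions of this class counted, barriers move by 0.3 kcal/mol in the median, gaps by 0.3 kcal/mol, each taken without its sign; in eight of ten pairs the gap moves by 0.6 kcal/mol at most; of the 15 pairs whose gap is called at B3LYP/def2-SVP, the order at B3LYP-D3(BJ)/def2-SVP is the same in 13, the reverse in none and too close to call in 2; this pair is one of those counted.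

Where a further pair of the class comes in, the gap at B3LYP/def2-SVP stands for the gap at B3LYP-D3(BJ)/def2-SVP, give or take 0.6 kcal/mol in eight cases of ten; a barrier's own median move, 0.3 kcal/mol, does not exceed a gap's 0.3 kcal/mol; what is counted is what the change of level does to a pair's gap, not the error of either level.

With 0.1 kcal/mol, the move of this pair's gap lies within the allowance of 0.6 kcal/mol; and the order stands: the lower barrier is the methoxymethyl member's at B3LYP/def2-SVP and at B3LYP-D3(BJ)/def2-SVP.

How often such an estimate holds was counted on some computed cases of the class; for further cases it may hold less often.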